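`COC[C@@]1(C)C[C@H:4]2[CH:2]=[CH:5][C@@H:3]1[C:8](=O)[O:9]2`

I start with what sits on the reacting atoms. C3 carries the carbonyl carbon C8 and is bonded to a quaternary ring carbon with a methyl group and a methoxymethyl group. C4 carries the oxygen O9 and is bonded to a ring methylene group. C2 and C5 stand between C3 and C4, joined by a double bond. The carbon ring has six members. Here is the step: `COC[C@@]1(C)C[C@H:4]2[CH:2]=[CH:5][C@@H:3]1[C:8](=O)[O:9]2>>O=[C:8]=[O:9].COC[C@@]1(C)C[CH:4]=[CH:2][CH:5]=[CH:3]1`. The step drawn here, read from left to right, is a retro-Diels-Alder loss of carbon dioxide from the bicyclic adduct of a 2-pyrone and an alkene.

Two bonds break: C3-C8 and C4-O9. The bridge leaves as carbon dioxide. In the drawn ring of the right-hand side, C3-C5 and C2-C4 are double bonds and C5-C2 is a single bond; in the carbon dioxide, C8-O9 has become a double bond.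

Next comes what a forecaster would make of this. The forecaster reasoned that C3-C8 would be the weaker link because C8 would become the carbon of carbon dioxide and alkyl groups next to C3 would stabilise developing radical character. It reasoned that C4-O9 would be stronger and more polar and would catch up past the barrier. So C3-C8 should change before C4-O9. The forecaster pictured a concerted passage through a single transition state with no intermediate. The forecaster judged that this transition state would sit midway along the path. It reasoned that carbon dioxide as a very stable fragment would ease the barrier somewhat.

Now I turn to the calculation. Unless something else is named, barriers are counted from the minimum at the reactant end of the path and given in electronic energy, in the gas phase, at B3LYP-D3(BJ)/def2-SVP. Bond orders are Wiberg bond orders in the IAO basis and charges are IAO charges.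

I take the shape of the path next. The blind forecast that the path would run in one stage holds: the path runs in one stage.

I watch C3-C8 and C4-O9 on the climb. 23% of the way along the stretch of the path in which the bonds change, the electronic energy at B3LYP-D3(BJ)/def2-SVP in the gas phase lies 20.6 kcal/mol above the minimum at the reactant end of the path; C3-C8 measures 1.57 Å (bond order 0.87), C4-O9 measures 1.89 Å (0.63).

Where does the transition state lie? 51% of the stretch of the path in which the bonds change lies before the transition state. The blind forecast that the transition state would be central holds: judged by how far the bond changes have come at the transition state, 53% on average (under 40% early, over 60% late), the transition state is central; the per cent of the stretch says where it lies on the way, which is another measure.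

How high is the barrier? The calculation gives a barrier of 37.6 kcal/mol at ωB97M-V/def2-TZVP//B3LYP-D3(BJ)/def2-SVP in the gas phase, in electronic energy, above the minimum at the reactant end of the path. Along the path itself I have a barrier of 30.8 kcal/mol at B3LYP-D3(BJ)/def2-SVP in the gas phase, in electronic energy, above the minimum at the reactant end of the path. The blind forecast of 33.0 kcal/mol for the barrier in electronic energy above the minimum at the reactant end of the path at B3LYP-D3(BJ)/def2-SVP in the gas phase turned out 2.2 kcal/mol too high.

Do C3-C8 and C4-O9 change together or one after the other? The blind forecast that C3-C8 would change before C4-O9 along the path does not hold: along the path C4-O9 changes before C3-C8. I note that C4-O9 reaches half of its change at 38% of the stretch of the path in which the bonds change, and C3-C8 reaches half of its change at 60% of that stretch.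

On the descent I look at C3-C8 and C4-O9 once more. 99% of the way along the stretch of the path in which the bonds change, the electronic energy at B3LYP-D3(BJ)/def2-SVP in the gas phase lies 10.4 kcal/mol above the minimum at the reactant end of the path; C3-C8 measures 2.36 Å (bond order 0.09), C4-O9 measures 2.55 Å (0.02). At 99% of that stretch the path is not yet at its end: the energy there lies 18.6 kcal/mol above the minimum at the product end of the path. The step has a reaction energy of -8.2 kcal/mol at B3LYP-D3(BJ)/def2-SVP in the gas phase, in electronic energy, between the minima at the two ends of the path.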